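Which bonds have to be made and which broken, and between which labelled atoms, when you read this reaction from left to right: `[CH:4]#[N+:6][NH-:2].C/[CH:1]=[CH:7]\C#N>>C[C@H:1]1[CH:4]=[N:6][NH:2][C@H:7]1C#N`? As drawn, from left to right, this step is a 1,3-dipolar cycloaddition of a nitrile imine to an alkene.

Take the left side of the arrow. The nitrile imine is a chain running C4, N6, N2. C4 carries one hydrogen and a triple bond to N6. N6 bears a formal positive charge, and N2, which carries one hydrogen, bears a formal negative charge. And the alkene? Its double bond joins C1 and C7. C1 carries a methyl group and one hydrogen, C7 a cyano group and one hydrogen, and the methyl and cyano groups are drawn cis across that double bond.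

Now the changes. Two bonds form: C4-C1 and N2-C7. Which end of the one molecule meets which end of the other? The carbon end of the nitrile imine joins the methyl-bearing carbon of the alkene, and its nitrogen end joins the cyano-bearing carbon. C4-N6 drops to a double bond. C1-C7 drops to a single bond. What about N6-N2? It is drawn as a single bond on both sides of the arrow. Nothing is drawn as breaking outright: no atom leaves, and every atom of both molecules ends up in the one product. At the saddle point the reacting atoms form a ring of five atoms.

What is new in the product? A five-membered ring of C1, C4, N6, N2 and C7, with no formal charge on any atom. C1 and C7 are now stereocentres as drawn, each with its own substituent and one hydrogen.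

The geometries come from B3LYP-D3(BJ)/def2-SVP; the barriers, electronic energies in the gas phase, count from the separated molecules. At B3LYP-D3(BJ)/def2-SVP this step's barrier is 2.6 kcal/mol, at ωB97M-V/def2-TZVP 6.3 kcal/mol: a move by +3.7 kcal/mol. Eight of ten of the 173 steps of its class computed alike show a move between +3.0 kcal/mol and +5.3 kcal/mol, with a median of +3.7 kcal/mol: this step lies inside that span. The barrier at B3LYP-D3(BJ)/def2-SVP with the class's median added came within 1.6 kcal/mol of the barrier at ωB97M-V/def2-TZVP in eight of ten or more of these steps: allow for as much on a next step of the class. Held against this step: the sum, 6.3 kcal/mol, lies 0.0 kcal/mol from the barrier at ωB97M-V/def2-TZVP, 6.3 kcal/mol: inside the allowance.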